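What does this step do to its molecule, and what does its barrier come to in two calculations?

Start from the drawing, where a nitrogen links an isopropyl group and a hydroxymethyl group: `C[CH:9](C)[NH:3][CH2:6]O>>C[C-:9](C)/[NH+:3]=[CH:6]/O.[H][H]`. The class of this step gathers steps that start from one molecule, drawn from two public data sets and recomputed alike, in each of which, as here, a hydrogen-hydrogen bond forms, two carbon-hydrogen bonds break and a carbon-nitrogen single bond becomes a double bond. The sorting looks at the changing bonds and at which of them share an atom, at nothing beyond in the molecule; the members hold up to 7 non-hydrogen atoms.

The reactant is a secondary amine, and N3 carries one hydrogen besides those two groups. C9, the central carbon of the isopropyl group, bears two methyl groups and H9. C6 bears the hydroxyl group and two hydrogens, one of them H6. C9-H9 breaks and C6-H6 breaks, and H9-H6 forms, so that a hydrogen molecule leaves as the second product. At the saddle point the reacting atoms H9, C9, N3, C6 and H6 form a ring of five atoms. In the other product C6-N3 rises to a double bond; N3 now bears a formal positive charge and its hydrogen, C9 a formal negative charge and its two methyl groups, and C6 the hydroxyl group and one hydrogen.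

Both barriers are electronic energies in the gas phase, counted from the minimum at the reactant end of the path, on geometries from B3LYP-D3(BJ)/def2-SVP. This step's barrier is 69.1 kcal/mol at B3LYP/def2-SVP and 67.2 kcal/mol at B3LYP-D3(BJ)/def2-SVP: it moves by -1.9 kcal/mol. Eight of ten of the 49 steps of its class computed alike show a move between -2.1 kcal/mol and -1.2 kcal/mol, with a median of -1.6 kcal/mol: this step lies inside that span. What carries over to a next step computed alike is the barrier at B3LYP/def2-SVP plus the class's median, with an allowance of 0.5 kcal/mol, as an estimate of the barrier at B3LYP-D3(BJ)/def2-SVP: of the steps counted, eight of ten or more bear that out. Left as it stands, this step's 69.1 kcal/mol at B3LYP/def2-SVP lies 1.9 kcal/mol from its barrier at B3LYP-D3(BJ)/def2-SVP; with the median added the sum reads 67.5 kcal/mol and misses by 0.3 kcal/mol: within the allowance. This step is itself among the 49 steps counted. B3LYP-D3(BJ)/def2-SVP puts this step's barrier too low: on the same geometries ωB97M-V/def2-TZVP gives 77.0 kcal/mol.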